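`C[S@:3](=[O:6])[S:8][CH:4](c1ccco1)c1ccco1`

Look at the bonds that have to be made and broken, H4-O6, H4-C4 and S8-S3, in this reaction: `C[S@:3](=[O:6])[S:8][CH:4](c1ccco1)c1ccco1>>C[S:3][OH:6].c1coc([C:4](c2ccco2)=[S:8])c1`. The step drawn here, read from left to right, is a syn elimination of a thiosulfinate over five centres, giving a thiocarbonyl compound and a sulfenic acid.

What do you have on the left? The thiosulfinate is `C[S@:3](=[O:6])[S:8][CH:4](c1ccco1)c1ccco1`. S3 carries a methyl group, the oxygen O6 on a double bond and the sulfur S8, and the drawing gives S3 a defined configuration. S8 has two neighbours, S3 and C4. And what sits on C4? You find the hydrogen H4 and two furan rings, each joined through the ring carbon next to its ring oxygen.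

Now watch H4. It passes from C4 to O6: H4-C4 breaks and H4-O6 forms. S8-S3 breaks in the same step, and the molecule comes apart into two. Which bonds change without being made or broken? C4-S8 rises to a double bond, and S3-O6 drops to a single bond.

Where do you end up? One product is the sulfenic acid `C[S:3][OH:6]`, in which S3 carries the methyl group and O6, and O6 carries the former H4. The other is the thiocarbonyl compound `[S:8]=[C:4](c1ccco1)c1ccco1`, in which C4 carries S8 and both furan rings. The drawing of the acid marks no configuration at S3. And at the saddle point? There S3, O6, H4, C4 and S8, the reacting atoms, form a ring of five atoms.

No structure was relaxed in a solvent model: each such model acts on the gas-phase geometries as they are; all barriers rest on electronic energies from B3LYP-D3(BJ)/def2-SVP; each barrier stands above the reactant at its lowest located minimum. For this step a barrier of 11.2 kcal/mol in the gas phase stands beside one of 12.4 kcal/mol in a conductor-like polarizable continuum model of acetonitrile; that makes a shift of +1.2 kcal/mol. Looking at all 89 counted steps of this class, this change of medium moves the barrier by +0.9 kcal/mol in the median; +0.1 kcal/mol to +1.5 kcal/mol covers eight of ten steps; this step, itself counted, lies within that span. With a further step of the class in view, add 0.9 kcal/mol to the value in the gas phase, and the result estimates that step's barrier in the conductor-like model of acetonitrile, in most cases within 0.8 kcal/mol, the span's greatest distance from the median; what the margin covers is the shift's spread among the counted steps, not a model's error; more than half of the median shift is margin here (0.8 kcal/mol of 0.9 kcal/mol): the direction carries to a further step, the size much less so. On the present step 11.2 kcal/mol plus 0.9 kcal/mol comes out at 12.1 kcal/mol; the calculation in the conductor-like model of acetonitrile gives 12.4 kcal/mol; the gap, 0.3 kcal/mol, lies inside the margin; the barrier in the gas phase, left as it is, lies 1.2 kcal/mol from the value computed in the conductor-like model of acetonitrile.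

How often such an estimate holds was counted on some computed cases of the class; for further cases it may hold less often.

A basis as small as def2-SVP describes oxidised sulfur poorly. On the same geometries the more reliable ωB97M-V/def2-TZVP gives this step a gas-phase barrier of 23.4 kcal/mol.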